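Which bonds are made and which are lost between the two sides of `CC(=O)[C:7]#[N+:3][O-:5].CC/[CH:4]=[CH:6]/[N+](=O)[O-]>>CC[C@H:4]1[O:5][N:3]=[C:7](C(C)=O)[C@@H:6]1[N+](=O)[O-]`? As drawn, from left to right, this step is a 1,3-dipolar cycloaddition of a nitrile oxide to an alkene.

Two molecules stand on the left. In the nitrile oxide, C7 carries an acetyl group, whose carbonyl carbon is bonded directly to it; C7 is triply bonded to N3, and the chain ends in O5, with a formal positive charge on N3 and a formal negative charge on O5. In the alkene, C6 carries a nitro group, bonded through its nitrogen, and C4 carries an ethyl group; the nitro and ethyl groups stand trans across the C6-C4 double bond. Two bonds form: C7-C6, joining the acetyl-bearing carbon to the nitro-bearing carbon, and O5-C4, joining the oxygen to the ethyl-bearing carbon. No pair of atoms loses its connection; what goes is one bond of the C6-C4 double bond, which drops to a single bond, and one bond of the C7-N3 triple bond, drawn double on the product side. The formal charges on N3 and O5 are gone there as well. The product is a single molecule with a ring of five atoms, running C4, O5, N3, C7, C6. C4 and C6 are stereocentres in it, both drawn with a defined configuration.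

Throughout this class two molecules become one; each reaction energy is the difference between the separate, relaxed molecules of the two sides: what the product side has, less what the reactant side has; a single level serves throughout, B3LYP-D3(BJ)/def2-SVP in the gas phase, for geometries and harmonic frequencies too; free energies are for ideal gases at 298.15 K, each species at 1 atm. This step has an electronic reaction energy of -45.8 kcal/mol; in free energy it stands at -28.4 kcal/mol: a correction of +17.4 kcal/mol. Two molecules end as one, so free motion has turned into vibration: the entropy term alone comes to +14.6 kcal/mol; the rest of the correction, +2.8 kcal/mol, is zero-point energy and thermal enthalpy. Leaving the class aside and counting all 22,021 computed steps in which two molecules become one, none larger than 28 non-hydrogen atoms, the median correction is +18.1 kcal/mol, four in five from +16.1 kcal/mol to +19.7 kcal/mol; where no class is known, add 18.1 kcal/mol to the electronic reaction energy and keep a margin of 2.0 kcal/mol. That count is mostly of cycloadditions, though, and a whole class of any kind can lie outside its margin, often at about 15 kcal/mol. In this one class 1,539 steps are counted: median correction +17.3 kcal/mol, four fifths of them between +15.4 kcal/mol and +18.5 kcal/mol; this step's own correction lies inside that range. Knowing the class sharpens the estimate: add 17.3 kcal/mol to the electronic reaction energy of a further step to reach the one in free energy, margin 1.9 kcal/mol, that range's farthest reach from its median; the two margins come from how far the corrections scatter; the error of the level itself is in neither. On this step the coarser rule gives -27.7 kcal/mol against -28.4 kcal/mol computed: 0.7 kcal/mol apart, inside the coarser rule's margin of 2.0 kcal/mol. With the class's median instead, -45.8 kcal/mol plus 17.3 kcal/mol makes -28.5 kcal/mol, 0.1 kcal/mol away from the computed -28.4 kcal/mol, inside the class's margin of 1.9 kcal/mol; of the two the class's rule lands nearer.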